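In `Fc1cccc([C:5]#[N+:4][O-:9])c1.FC(F)(F)[C:1]#[CH:8]>>Fc1cccc(-[c:5]2[n:4][o:9][c:1](C(F)(F)F)[cH:8]2)c1`, a fluorophenyl ring sits on C5, which is bonded to N4, and N4 carries O9. A trifluoromethyl group sits on C1, and C8 carries a hydrogen. C1 and C8 share the triple bond. Two bonds form, C5-C8 and O9-C1.

The step drawn here, read from left to right, is a 1,3-dipolar cycloaddition of a nitrile oxide to an alkyne.

What might the structures promise for the energies? The forecaster reasoned that this addition is intrinsically easy. The forecaster expected the trifluoromethyl group to make the alkyne a good partner and to ease the climb. The fluorophenyl ring should raise the barrier only mildly. The forecaster expected a strongly downhill step. It reasoned that two new sigma bonds and stable ring bonds should replace the weak nitrogen-oxygen dipole.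

How high is the barrier? The setting, unless another is named: electronic energy, ωB97M-V/def2-TZVP//B3LYP-D3(BJ)/def2-SVP, the gas phase, with a barrier measured from the separated molecules. The calculation finds a 12.8 kcal/mol barrier in electronic energy above the separated molecules at ωB97M-V/def2-TZVP//B3LYP-D3(BJ)/def2-SVP in the gas phase. The blind forecast of 11.0 kcal/mol for the barrier in electronic energy above the separated molecules at ωB97M-V/def2-TZVP//B3LYP-D3(BJ)/def2-SVP in the gas phase was 1.8 kcal/mol too low, which counts as a hit.

What happens to that number as the kind of energy changes? The first correction brings a 13.2 kcal/mol barrier in electronic energy with zero-point energy above the separated molecules at ωB97M-V/def2-TZVP//B3LYP-D3(BJ)/def2-SVP in the gas phase. Next comes a 13.0 kcal/mol barrier in enthalpy above the separated molecules at ωB97M-V/def2-TZVP//B3LYP-D3(BJ)/def2-SVP in the gas phase.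

And with free energy? The saddle point then stands at a 24.7 kcal/mol barrier in free energy (harmonic, 1 atm) above the separated molecules at ωB97M-V/def2-TZVP//B3LYP-D3(BJ)/def2-SVP in the gas phase. The barrier, counted from the separated molecules, rises by 11.9 kcal/mol when free energy (harmonic, 1 atm) takes the place of electronic energy at B3LYP-D3(BJ)/def2-SVP in the gas phase. A new treatment of the low modes gives a 26.0 kcal/mol barrier in free energy (low modes after Grimme, 1 atm) above the separated molecules at ωB97M-V/def2-TZVP//B3LYP-D3(BJ)/def2-SVP in the gas phase.

The standard state fixes the reference at which each species is counted, and a free energy for dissolved molecules refers to a fixed molar concentration. The harmonic treatment, on that reference, gives a 22.8 kcal/mol barrier in free energy (harmonic, 1 M) above the separated molecules at ωB97M-V/def2-TZVP//B3LYP-D3(BJ)/def2-SVP in the gas phase. The low-mode treatment gives a 24.1 kcal/mol barrier in free energy (low modes after Grimme, 1 M) above the separated molecules at ωB97M-V/def2-TZVP//B3LYP-D3(BJ)/def2-SVP in the gas phase.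

What do other levels make of the same geometries? Side by side, the barrier in electronic energy above the separated molecules in the gas phase, always with the saddle point and the minima on both sides as optimised at B3LYP-D3(BJ)/def2-SVP, comes to 9.0 kcal/mol at B3LYP-D3(BJ)/def2-SVP, 11.6 kcal/mol at B3LYP-D3(BJ)/def2-TZVP, 14.0 kcal/mol at M06-2X/6-311+G(d,p), 11.8 kcal/mol at M06-2X/6-31G(d) and 12.8 kcal/mol at ωB97M-V/def2-TZVP. Set against the level of the geometries, from B3LYP-D3(BJ)/def2-SVP to B3LYP-D3(BJ)/def2-TZVP//B3LYP-D3(BJ)/def2-SVP the barrier, counted from the separated molecules, rises by 2.6 kcal/mol; both barriers are in electronic energy in the gas phase. Likewise, from B3LYP-D3(BJ)/def2-SVP to M06-2X/6-31G(d)//B3LYP-D3(BJ)/def2-SVP the barrier, counted from the separated molecules, rises by 2.8 kcal/mol; both barriers are in electronic energy in the gas phase. In the same way, from B3LYP-D3(BJ)/def2-SVP to M06-2X/6-311+G(d,p)//B3LYP-D3(BJ)/def2-SVP the barrier, counted from the separated molecules, rises by 5.0 kcal/mol; both barriers are in electronic energy in the gas phase.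

Where does the step lead? The step has a reaction energy of -86.9 kcal/mol in electronic energy between the separate, relaxed molecules of the two sides at ωB97M-V/def2-TZVP//B3LYP-D3(BJ)/def2-SVP in the gas phase. The blind forecast of -76.0 kcal/mol for the reaction energy in electronic energy between the separate, relaxed molecules of the two sides at ωB97M-V/def2-TZVP//B3LYP-D3(BJ)/def2-SVP in the gas phase was 10.9 kcal/mol too high. The path has a reaction energy of -84.6 kcal/mol in electronic energy between the minima at the two ends of the path at ωB97M-V/def2-TZVP//B3LYP-D3(BJ)/def2-SVP in the gas phase. The geometry's level gives a reaction energy of -79.7 kcal/mol in electronic energy between the minima at the two ends of the path at B3LYP-D3(BJ)/def2-SVP in the gas phase.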